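In `O=[N:2][CH2:8][C:4](O)=[O:6]` the methylene carbon C8 stands between two groups. On one side it carries the nitroso nitrogen N2, which has an oxygen of its own. On the other side it is joined to C4, the carbon of the carboxylic acid group, which holds a hydroxyl group and the carbonyl oxygen O6.

What has to change to reach `O=[N:2][O:6][C:4](O)=[CH2:8]`? The nitroso group leaves carbon and ends on oxygen: C8-N2 breaks and N2-O6 forms. In the same step C4-O6 drops to a single bond and C8-C4 rises to a double bond. The hydroxyl group stays on C4, and C8 becomes a terminal methylene end.

Which atoms take part at the saddle point? They are N2, C8, C4 and O6, and there the reacting atoms form a ring of four atoms. The saddle point and the minima on both sides of it were optimised at B3LYP-D3(BJ)/def2-SVP in the gas phase; the other levels are single points on those geometries.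

How high is the barrier, and how does its value differ from one level to another? A convention is needed before any energy appears: unless something else is named, an energy here is an electronic energy at B3LYP-D3(BJ)/def2-SVP in the gas phase, and a barrier is counted from the minimum at the reactant end of the path.

What does the dispersion term contribute to this barrier? According to the calculation, at B3LYP-D3(BJ)/def2-SVP, in electronic energy, the D3(BJ) dispersion term moves the barrier, counted from the minimum at the reactant end of the path, by 0.1 kcal/mol, which counts as about the same.

What comes of going to the remaining level, which differs in both name parts? For this saddle point, set against B3LYP-D3(BJ)/def2-SVP, M06-2X/def2-TZVP//B3LYP-D3(BJ)/def2-SVP raises the barrier, counted from the minimum at the reactant end of the path, by 10.1 kcal/mol, both in electronic energy in the gas phase.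

With the shifts told, what are the barriers themselves? In full, on the geometries optimised at B3LYP-D3(BJ)/def2-SVP, the saddle point's and those of the minima on both sides, the barrier in electronic energy above the minimum at the reactant end of the path in the gas phase comes to 26.9 kcal/mol at B3LYP-D3(BJ)/def2-SVP, 27.0 kcal/mol at B3LYP/def2-SVP and 36.9 kcal/mol at M06-2X/def2-TZVP.

Where does the product lie relative to the reactant? The geometry's own level yields a reaction energy of 22.4 kcal/mol in electronic energy between the minima at the two ends of the path at B3LYP-D3(BJ)/def2-SVP in the gas phase. With the dispersion term left out, the result is a reaction energy of 21.9 kcal/mol in electronic energy between the minima at the two ends of the path at B3LYP/def2-SVP//B3LYP-D3(BJ)/def2-SVP in the gas phase. The third level assigns the step a reaction energy of 24.9 kcal/mol in electronic energy between the minima at the two ends of the path at M06-2X/def2-TZVP//B3LYP-D3(BJ)/def2-SVP in the gas phase. Outside that comparison, ωB97M-V/def2-TZVP, which benchmarks usually find more accurate, gives this step a barrier of 35.5 kcal/mol on the same geometries.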